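`FC(F)(F)c1ccc([N:6]=[N+:1]=[N-:4])cc1.C[C:5]#[CH:7]`

The ring of atoms in which the bonds change at the saddle point has five members, N6, N1, N4, C7 and C5, and the reaction carries those labels as drawn: `FC(F)(F)c1ccc([N:6]=[N+:1]=[N-:4])cc1.C[C:5]#[CH:7]>>C[c:5]1[n:6](-c2ccc(C(F)(F)F)cc2)[n:1][n:4][cH:7]1`. The step drawn here, read from left to right, is a 1,3-dipolar cycloaddition of an azide to an alkyne.

The azide is a chain of three nitrogens. N6 is the inner end, bonded to a benzene ring on one side and to N1 on the other. N1 is the middle atom and carries the formal positive charge. N4 is the outer end, carries the formal negative charge and is bonded to N1 alone. As drawn, N6-N1 and N1-N4 are both double bonds. The benzene ring has a second substituent, a trifluoromethyl group, para to the carbon that bears N6. That group is bonded to none of the reacting atoms.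

The alkyne is propyne. C5 and C7 are joined by its triple bond; C5 carries a methyl group and C7 carries one hydrogen. The two ends of the alkyne differ, as do the two ends of the azide, and the drawing pairs them in one definite way: N6, with its aryl group, bonds to C5, with its methyl group, and N4 bonds to C7, with its hydrogen.

Two new bonds form in the same step, N6-C5 and N4-C7. N6-N1, N1-N4 and C5-C7 each stay as bonds and each gives up bond order; none of the three breaks.

The product holds a new five-membered ring of three nitrogens and two carbons, and the formal charges of the azide are gone. N6 bears the aryl group, C5 the methyl group and C7 the hydrogen, while N1 and N4 are bonded to ring atoms alone.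

Both barriers count from the separated molecules, at B3LYP-D3(BJ)/def2-SVP, with geometries and harmonic frequencies of that level, as ideal gases at 298.15 K and 1 atm each; in this class two molecules meet at the saddle point. A Gibbs free energy of activation adds to the electronic barrier the changes in zero-point energy, thermal enthalpy and, times minus the temperature, entropy. 14.0 kcal/mol in electronic energy, 25.9 kcal/mol in free energy: a correction of +11.9 kcal/mol. Two molecules become one unit at the saddle point, so free motion turns into vibration: the entropy term alone comes to +11.5 kcal/mol. Over 132 counted reactions of the class: a median of +12.4 kcal/mol, +11.5 kcal/mol to +14.1 kcal/mol for four in five; here it lies inside that range. Adding 12.4 kcal/mol to the electronic barrier of each of these reactions gave the one in free energy to within 1.7 kcal/mol in at least four cases in five: the margin to keep. For this reaction the sum is 26.4 kcal/mol, the computed barrier 25.9 kcal/mol: a gap of 0.5 kcal/mol, inside the margin.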